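`Fc1ccc([CH:2]=[O+:6][BH3-:3])cc1`

Reading the drawing before anything else. C2 is a carbonyl carbon: it carries one hydrogen of its own and a benzene ring, and that ring has a fluorine at the position para to C2. C2 is double-bonded to O6. O6 in turn carries B3, which gives the oxygen two neighbours and a formal positive charge as drawn. B3 carries three hydrogens, H3 among them, and O6 as its fourth neighbour, and it is drawn with a formal negative charge. The adduct as a whole is neutral. Left to right the step reads `Fc1ccc([CH:2]=[O+:6][BH3-:3])cc1>>Fc1ccc([CH2:2][O:6][BH2:3])cc1`. The step drawn here, read from left to right, is a hydride shift from boron to carbon in the Lewis adduct of a borane and a carbonyl compound.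

The atoms in play are C2, O6, B3 and H3. B3 and C2 are both neighbours of O6, and they share no bond with each other. H3 leaves B3 and lands on C2: H3-C2 forms and B3-H3 breaks, in the same step. C2-O6 drops to a single bond. B3-O6 is drawn as a single bond on both sides of the arrow. The two remaining hydrogens stay on B3, the hydrogen already on C2 stays there, and the ring with its fluorine is drawn unchanged. New in the product: C2 is a methylene carbon, bearing the former H3, its original hydrogen and the ring; B3 has three neighbours, two hydrogens and O6; both formal charges are gone, and O6 is a neutral oxygen bridging C2 and B3.

Both barriers are electronic energies in the gas phase, counted from the reactant at its lowest located minimum, on geometries from B3LYP-D3(BJ)/def2-SVP. This step's barrier is 13.7 kcal/mol at M06-2X/def2-TZVP and 13.7 kcal/mol at ωB97M-V/def2-TZVP: it moves by 0.0 kcal/mol. Of its class 120 steps are computed alike: for them that move has a median of 0.0 kcal/mol, and eight of ten lie between -0.3 kcal/mol and +0.4 kcal/mol: this step lies inside that span. The class's median move, 0.0 kcal/mol, is small: what counts on a next step of this class computed alike is the allowance: the barrier at M06-2X/def2-TZVP with the median added came within 0.4 kcal/mol of the barrier at ωB97M-V/def2-TZVP in eight of ten or more of these steps. For this step too the sum came within the allowance: 13.7 kcal/mol, 0.0 kcal/mol from its barrier at ωB97M-V/def2-TZVP; with nothing added the two barriers lie 0.0 kcal/mol apart; this step is one of the 120 steps counted.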